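What can be read off the drawing before any number is asked for? The reactant is `C[CH:1]([CH:9]=[CH2:4])/[C:8](O)=[N:6]\[H]`. C1 carries a methyl group, the vinyl group made of C9 and C4, and the carbon C8. C8 carries a hydroxyl group and is doubly bonded to N6, and N6 holds H6. The atoms H6, N6, C8, C1, C9 and C4 make a chain, and when its ends meet the reacting atoms form a ring of six atoms at the transition state. The products are `C/[CH:1]=[CH:9]\[CH3:4]` and `[N:6]#[C:8]O`. As drawn, C4-H6 forms. H6-N6 breaks, and C1-C8 breaks as well. C9-C1 rises to a double bond, C8-N6 rises to a triple bond, and C4-C9 drops to a single bond.

What would one guess from this alone? The forecaster reasoned that the hydroxyl group and the tightening carbon-nitrogen bond make the leaving fragment a stable small molecule, and it reasoned that this should ease the cleavage at C8. The methyl group on C1 was thought to support the new alkene. Even so, the forecaster expected that cutting a carbon-carbon bond while moving a hydrogen from nitrogen to carbon would cost a good deal of energy. On the hydrogen transfer, the forecaster argued that H6 should leave N6 before C4 can take hold of it, because the orbital on C4 would open up only as C1-C8 weakens. The forecaster pictured a developed carbon-carbon cleavage at the saddle point and expected a late transition state. It thought that all changes would be coupled through one transition state, so the path should run in one stage.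

Now the path itself, and two conventions have to be fixed. For the energies, the level is B3LYP-D3(BJ)/def2-SVP in the gas phase and the energies are given in electronic energy, unless something else is named; a barrier is counted from the minimum at the reactant end of the path. For the bonds, the bond orders are of Wiberg's kind, in the IAO basis.

Where do H6 and the carbon C8 stand near the reactant end? The calculation finds that at 2% of the stretch of the path in which the bonds change the electronic energy at B3LYP-D3(BJ)/def2-SVP in the gas phase is 12.7 kcal/mol above the minimum at the reactant end of the path, with C4-H6 at 1.97 Å (bond order 0.04), H6-N6 at 1.02 Å (0.86), C1-C8 at 1.63 Å (0.88).

The next thing to look at is the hydrogen between N6 and C4, and the gap between C1 and C8, close to the top of the profile. There, at 50% of that stretch the energy is 54.7 kcal/mol, with C4-H6 at 1.22 Å (bond order 0.62), H6-N6 at 1.55 Å (0.26), C1-C8 at 2.01 Å (0.39).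

How high is the top? The path's own summit amounts to a 54.8 kcal/mol barrier in electronic energy above the minimum at the reactant end of the path at B3LYP-D3(BJ)/def2-SVP in the gas phase. Single-point energies on the same geometries yield a 60.9 kcal/mol barrier in electronic energy above the minimum at the reactant end of the path at ωB97M-V/def2-TZVP//B3LYP-D3(BJ)/def2-SVP in the gas phase. On the height, the blind forecast of 38.0 kcal/mol for the barrier in electronic energy above the minimum at the reactant end of the path at B3LYP-D3(BJ)/def2-SVP in the gas phase lies 16.8 kcal/mol under the calculated value.

Where on the path does the saddle point sit? The transition state lies at 48% of the stretch of the path in which the bonds change. The blind forecast that the transition state would be late holds: judged by how far the bond changes have come, the transition state is late.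

Does the profile show anything besides this one summit? As to its shape, the forecast that the path would run in one stage holds: the path has a single stage.

That leaves the sequence within the hydrogen transfer. For the bond to nitrogen, H6-N6 reaches half of its change at 42% of the stretch of the path in which the bonds change. For the bond to carbon, C4-H6 reaches half of its change at 44% of that stretch. The blind forecast that H6-N6 would change before C4-H6 along the path stays open: the calculation does not settle it.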